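In `N#Cc1cccc(-[c:6]2[n:9][n:8][n:5](-c3ccccc3)[n:3]2)c1>>N#Cc1cccc([C:6]#[N+:3][N-:5]c2ccccc2)c1.[N:9]#[N:8]`, the bonds C6-N9 and N5-N8 have to break, and no pair of atoms that is unbonded on the left is bonded on the right. The step drawn here, read from left to right, is a loss of dinitrogen from a 2-substituted tetrazole to a nitrile imine.

The reactant `N#Cc1cccc(-[c:6]2[n:9][n:8][n:5](-c3ccccc3)[n:3]2)c1` is built round a five-membered ring of one carbon and four nitrogen atoms, which runs C6, N9, N8, N5, N3 and closes on C6. C6 carries a phenyl ring with a cyano group in the meta position. N5 carries an unsubstituted phenyl ring. N3, N8 and N9 bear no substituent, and the reactant has no formal charge as drawn.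

Two molecules stand on the right. One is dinitrogen `[N:9]#[N:8]`, made up of N8 and N9, the two neighbouring ring atoms that lay between C6 and N5; N8-N9 is drawn there as a triple bond, and neither atom has any other partner. The other is `N#Cc1cccc([C:6]#[N+:3][N-:5]c2ccccc2)c1`, in which the ring has become an open chain of three atoms, C6, N3 and N5. C6-N3 is drawn in it as a triple bond. N3 stands in the middle of the chain and bears a formal positive charge. N5, at one end, bears a formal negative charge and has two neighbours, N3 and the phenyl ring. C6, at the other end, has N3 and the cyano-bearing ring as its two neighbours. The two formal charges cancel, and this product is neutral overall.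

One set of geometries, optimised at B3LYP-D3(BJ)/def2-SVP, serves both levels; all energies are electronic energies in the gas phase; reaction energies are differences between the separate, relaxed molecules of the two sides. The reaction energy of this step is 18.5 kcal/mol at B3LYP/def2-SVP, 22.9 kcal/mol at B3LYP-D3(BJ)/def2-SVP: the reaction energy shifts by +4.4 kcal/mol. Over 274 counted steps of this class, shifts run from +2.9 kcal/mol to +4.3 kcal/mol in eight cases of ten, with a median of +3.6 kcal/mol; among those counted, this step lies over that span. As to a further step of the class, add 3.6 kcal/mol to the value at B3LYP/def2-SVP, and the result estimates its reaction energy at B3LYP-D3(BJ)/def2-SVP, with a margin of 0.7 kcal/mol (how far the span above reaches from its median); the margin tells how well the one level can stand in for the other in this class, not how accurate either is. On this step: 18.5 kcal/mol plus 3.6 kcal/mol gives 22.1 kcal/mol; at B3LYP-D3(BJ)/def2-SVP the calculation gives 22.9 kcal/mol, 0.8 kcal/mol away, outside the margin.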